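In `O(C[CH:9]=[CH2:6])c1[c:3]c(C)c(cc1C(C)C)[C@@H](c1ccccc1)c1c(C)cc(O)c(C(C)C)c1>>c1c(c(C(C)C)cc(c1C)[C@@H](c1cc(C(C)C)c2[c:3]([C@@H:9](CO2)[CH2:6])c1C)c1ccccc1)O`, C3 is the radical centre, a ring carbon without hydrogen, and it stands between the ring carbon bearing the methyl group and the ring carbon bearing the allyloxy oxygen. That oxygen-bearing carbon has the isopropyl-bearing carbon as its other ring neighbour. One methylene links the oxygen to C9, the inner alkene carbon, and C6 is the terminal alkene carbon. C9-C3 forms, and C6-C9 drops to a single bond. The change drawn is a closure of a five-membered ring by an aryl radical at an allyl group.

The forecaster reasoned that aryl radicals were very reactive and that a weak alkene pi bond was traded for a strong bond to a ring carbon. It expected the barrier to come chiefly from the tether, which should turn the allyl group into the ring plane of the radical orbital at some torsional cost. The methyl group beside C3 should add slightly to that barrier. An early transition state should keep C9-C3 long, and the tether should compress it slightly.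

How long are the two bonds at the transition state? The saddle point shows C9-C3 of length 2.32 Å at the saddle, beside C6-C9 of length 1.34 Å at the saddle. The alkene bond appears in the reactant as C6-C9 at 1.32 Å at the reactant end of the path. In the product, the calculation shows a C9-C3 length of 1.52 Å at the end of the path and C6-C9 at 1.48 Å at the product end of the path. The blind forecast of 2.33 Å for C9-C3 at the transition state was 0.01 Å too long.

How high does the barrier lie? Behind the geometries and energies stands OrbMol v2 (a neural network potential). For the energies, barriers start from the path's first minimum, in gas-phase electronic energy. The calculation yields a 2.5 kcal/mol barrier. The blind guess of 5.5 kcal/mol for the barrier turned out 3.0 kcal/mol too high. The product side comes with a reaction energy of -33.7 kcal/mol between the two end minima. One starting conformer stands behind the barrier. The potential was built to copy ωB97M-V in def2-TZVPD.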